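In `C/[N:2]=[C:9](C)/[CH:3]=[C:5](/C)[O:7][C:4](=O)c1cccnc1` a methyl group sits on N2, which is doubly bonded to C9. C9 bears a second methyl group and is singly bonded to C3, the one chain carbon that carries a hydrogen. C3 is doubly bonded to C5, and C5 bears a third methyl group and O7. The other bond of O7 runs to C4, the carbonyl carbon of an ester group, and C4 is joined to a pyridine ring at a carbon separated from the ring nitrogen by one further ring carbon. The reactant is an imine and an enol ester in one open chain. Its isomer on the product side is `C[N:2](/[C:9](C)=[CH:3]\[C:5](C)=[O:7])[C:4](=O)c1cccnc1`. The step drawn here, read from left to right, is a 1,5-shift of an acyl group from oxygen to nitrogen.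

The acyl group is C4 with its carbonyl oxygen and the pyridine ring. On the reactant side C4 is bonded to O7; on the product side N2 stands in that place. N2-C4 forms, O7-C4 breaks, and C4 passes from O7 to N2. Along the chain, N2-C9 drops to a single bond, C9-C3 rises to a double bond, C3-C5 drops to a single bond, and C5-O7 rises to a double bond. In the product N2 has three single bonds, to its methyl group, to C9 and to C4, and it is the nitrogen of an amide whose carbonyl carbon is C4. N2, C9 and C3 form an enamide unit. C5, bonded to O7, C3 and its methyl group, is the carbonyl carbon of a methyl ketone.

Each reaction energy is taken between the reactant and the product, each at its lowest located minimum; all energies are electronic energies in the gas phase; one set of geometries, optimised at B3LYP-D3(BJ)/def2-SVP, serves both levels. For this step the calculation gives a reaction energy of -7.2 kcal/mol at B3LYP/def2-SVP and of -10.1 kcal/mol at B3LYP-D3(BJ)/def2-SVP; that is a shift of -2.9 kcal/mol. Among the 156 steps counted for this class, the shift has its median at -2.9 kcal/mol; -5.6 kcal/mol to -1.0 kcal/mol holds eight of ten; this step is among those counted and lies inside that span. For a further step of this class, take 2.9 kcal/mol off its reaction energy at B3LYP/def2-SVP to estimate the one at B3LYP-D3(BJ)/def2-SVP; the margin is 2.7 kcal/mol, as far as that span reaches from the median; such a margin covers the move from one level to the other and says nothing of the error left at the second. Worked on this step, -7.2 kcal/mol less 2.9 kcal/mol makes -10.1 kcal/mol: the value at B3LYP-D3(BJ)/def2-SVP, to the tenth.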